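`[CH2:4]1[C@@H:3]([C@@H:6]([CH3:2])[O:7][C@@H:9]([O:1][C@H]2[C@@H](O[C@@H](O)C[C@@]2(C)N)C)[CH2:8]1)[O:5]C(=O)c1[nH]cc(Cl)c1`

The moving part is the ring C9-C8-C4-C3-C6-O7, which closes through the bond O7-C9 in this molecule: `[CH2:4]1[C@@H:3]([C@@H:6]([CH3:2])[O:7][C@@H:9]([O:1][C@H]2[C@@H](O[C@@H](O)C[C@@]2(C)N)C)[CH2:8]1)[O:5]C(=O)c1[nH]cc(Cl)c1`. No bond forms or breaks, and start and end share this drawing. C9 carries O1, which links the ring to the amino sugar; C3 carries O5 of the chloropyrrole ester, C6 carries the methyl group C2, and C4 and C8 are methylene carbons. What happens here is a tetrahydropyran ring passing out of its chair. The chair is the one in which O1 on C9 is equatorial, O5 on C3 is equatorial and C2 on C6 is equatorial. A neural network potential named OrbMol v2 supplied geometries and energies.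

The forecaster took the unsubstituted ring as a baseline and adjusted it for the groups. The plain methylene carbons C8 and C4 were judged to flex easily and add little strain. In the crossing region, the torsions around C3 and C6 had to pass through near-eclipsed arrangements, which squeezed the neighbouring groups C2 and O5 and was taken to add a little to the barrier. The acetal centre C9 was thought to pull the other way: O1 began equatorial without the stabilising donation from a ring oxygen lone pair, and it could recover part of that donation by moving toward a pseudo-axial position in the twist-boat. The amino sugar and the chloropyrrole ester were pictured swinging aside on their flexible linkages, perhaps gaining some dispersion contact or a weak hydrogen bond from the amine or hydroxyl group. On these grounds the forecaster settled on a barrier slightly above the parent value and an end point slightly below it.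

The two minima are a chair and a twist-boat. The potential aims to copy ωB97M-V with def2-TZVPD. The ring's puckering amplitude moves from 0.58 Å through 0.56 Å at the top to 0.72 Å. Barriers start from the starting form, in gas-phase electronic energy. The path out of the chair crosses a 7.3 kcal/mol barrier. The path was followed from a single initial conformer. For the barrier the forecast came to 10.8 kcal/mol, 3.5 kcal/mol too high. The second minimum sits 4.1 kcal/mol above the first. From the twist-boat, the top costs 3.2 kcal/mol for the reverse step. On the end minus the start the forecaster gave 4.8 kcal/mol, which is 0.7 kcal/mol too high. Other ways out of this chair, and the other chair, were not computed.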